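We start at the board with the ring in which the bonds change: at the saddle point the reacting atoms form a ring of six atoms, and we read them off the reaction as drawn, `C[C:2]1=[CH:8][CH:7]=[CH:3]C1.FC(F)C[CH:9]=[O:4]>>C[C@:2]12C[C@H:3]([CH:7]=[CH:8]1)[C@H:9](CC(F)F)[O:4]2`. C2, C8, C7 and C3 belong to the five-membered carbon ring of the diene, and C2 carries the methyl group. C9 and O4 are the carbon and the oxygen of the aldehyde group, and C9 also carries the chain with the two fluorine atoms. As drawn, from left to right, this step is a hetero-Diels-Alder reaction of a diene with a heterodienophile.

Let us walk round this ring on the drawn structures. C3-C9 forms, and C2-O4 forms, and these two new bonds tie the two molecules to one another. C7-C8 rises to a double bond. C3-C7 drops to a single bond, C8-C2 drops to a single bond, and C9-O4 drops to a single bond. The saddle point itself is endo.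

We optimise the saddle point and the minima on both sides at B3LYP-D3(BJ)/def2-SVP, and every other level we bring in is a single point on those geometries. Here the level is B3LYP-D3(BJ)/def2-SVP in the gas phase, energies are told in electronic energy and a barrier is measured from the separated molecules, save where something else is named. What does each of the other levels do to the barrier of this one step? How high is the barrier at each level? And what does each level make of the reaction energy?

We begin with the level nearest in name to the geometry's own. Going from B3LYP-D3(BJ)/def2-SVP to B3LYP/def2-SVP//B3LYP-D3(BJ)/def2-SVP, in electronic energy in the gas phase, raises the barrier, counted from the separated molecules, by 7.3 kcal/mol. Next we keep the functional and change the basis set. Going from B3LYP-D3(BJ)/def2-SVP to B3LYP-D3(BJ)/def2-TZVP//B3LYP-D3(BJ)/def2-SVP, in electronic energy in the gas phase, raises the barrier, counted from the separated molecules, by 3.1 kcal/mol. Then we take a different functional on that new basis set. Going from B3LYP-D3(BJ)/def2-SVP to M06-2X/def2-TZVP//B3LYP-D3(BJ)/def2-SVP, in electronic energy in the gas phase, raises the barrier, counted from the separated molecules, by 4.1 kcal/mol. One more functional follows on the same basis set. Going from B3LYP-D3(BJ)/def2-SVP to ωB97M-V/def2-TZVP//B3LYP-D3(BJ)/def2-SVP, in electronic energy in the gas phase, raises the barrier, counted from the separated molecules, by 3.0 kcal/mol. Our last stop is another functional, back on the basis set we started from. Going from B3LYP-D3(BJ)/def2-SVP to ωB97X-D/def2-SVP//B3LYP-D3(BJ)/def2-SVP, in electronic energy in the gas phase, raises the barrier, counted from the separated molecules, by 2.7 kcal/mol.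

Now the barriers themselves, level by level, in that same order. On the geometries optimised at B3LYP-D3(BJ)/def2-SVP, the saddle point's and those of the minima on both sides, the barrier in electronic energy above the separated molecules in the gas phase comes to 11.5 kcal/mol at B3LYP-D3(BJ)/def2-SVP, 18.8 kcal/mol at B3LYP/def2-SVP, 14.6 kcal/mol at B3LYP-D3(BJ)/def2-TZVP, 15.6 kcal/mol at M06-2X/def2-TZVP, 14.5 kcal/mol at ωB97M-V/def2-TZVP and 14.2 kcal/mol at ωB97X-D/def2-SVP.

That leaves the two ends of the step, the separate molecules `CC1=CC=CC1` and `O=CCC(F)F` on one side and `C[C@@]12C=C[C@@H](C1)[C@H](CC(F)F)O2` on the other. At the geometry's own level we have a reaction energy of -13.8 kcal/mol at B3LYP-D3(BJ)/def2-SVP in the gas phase, in electronic energy, between the separate, relaxed molecules of the two sides. Beside it stands a reaction energy of -6.6 kcal/mol at B3LYP/def2-SVP//B3LYP-D3(BJ)/def2-SVP in the gas phase, in electronic energy, between the separate, relaxed molecules of the two sides. The next level in our order gives a reaction energy of -7.7 kcal/mol at B3LYP-D3(BJ)/def2-TZVP//B3LYP-D3(BJ)/def2-SVP in the gas phase, in electronic energy, between the separate, relaxed molecules of the two sides. Then we write down a reaction energy of -15.2 kcal/mol at M06-2X/def2-TZVP//B3LYP-D3(BJ)/def2-SVP in the gas phase, in electronic energy, between the separate, relaxed molecules of the two sides. After that comes a reaction energy of -16.8 kcal/mol at ωB97M-V/def2-TZVP//B3LYP-D3(BJ)/def2-SVP in the gas phase, in electronic energy, between the separate, relaxed molecules of the two sides. Our last level gives a reaction energy of -18.5 kcal/mol at ωB97X-D/def2-SVP//B3LYP-D3(BJ)/def2-SVP in the gas phase, in electronic energy, between the separate, relaxed molecules of the two sides.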